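`CCC[C:2]([CH:1]=[CH2:4])=[CH2:3].N#C[C:8]#[C:7]C#N`

A propyl group sits on C2 of the diene `[CH2:4]=[CH:1][C:2](=[CH2:3])CCC`, next to the reacting end C3, and a cyano group sits on each of the two alkyne carbons, C7 and C8, of `N#CC#CC#N`. The step as drawn is `CCC[C:2]([CH:1]=[CH2:4])=[CH2:3].N#C[C:8]#[C:7]C#N>>CCC[C:2]1=[CH:1][CH2:4][C:8](C#N)=[C:7](C#N)[CH2:3]1`. The step drawn here, read from left to right, is a Diels-Alder reaction with an alkyne as the dienophile.

The diene is a chain of four carbon atoms in the order C3, C2, C1, C4, with double bonds C2-C3 and C4-C1 joined through the single bond C1-C2. Its two ends, C3 and C4, are methylene carbons, each bearing two hydrogens. C1 bears one hydrogen. C2 bears no hydrogen; its third bond goes to the propyl group, an unbranched chain of three carbons attached through a methylene end. The two ends of the diene are therefore different as drawn: C3 is bonded to the substituted carbon, C4 to the carbon that bears hydrogen. The alkyne has the triple bond C8-C7 and no hydrogen at all. Each of its two cyano groups is a carbon triple-bonded to nitrogen, and exchanging C7 and C8 gives the same molecule.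

Two bonds form: C4-C8 and C3-C7. In the same step C1-C2 rises to a double bond, C4-C1 and C2-C3 each drop to a single bond, and C8-C7 drops to a double bond. The product `CCC[C:2]1=[CH:1][CH2:4][C:8](C#N)=[C:7](C#N)[CH2:3]1` contains a new ring of six carbon atoms with double bonds at C1-C2 and C8-C7; C3 and C4 are now ring methylene carbons, C2 bears the propyl group, C1 bears its hydrogen, and C7 and C8 each bear a cyano group.

Both barriers count from the separated molecules, at B3LYP-D3(BJ)/def2-SVP in the gas phase, with geometries and harmonic frequencies of that level; in this class two molecules meet at the saddle point. Zero-point energy is what a molecule's vibrations keep at absolute zero; a barrier takes in its change from starting point to saddle point. 8.7 kcal/mol in electronic energy, 9.7 kcal/mol with zero-point energy: a correction of +1.0 kcal/mol. Over 78 counted reactions of the class: a median of +1.0 kcal/mol, +0.6 kcal/mol to +1.2 kcal/mol for four in five. Among these reactions a correction of +1.0 kcal/mol brought the electronic barrier to the one with zero-point energy, within a margin of 0.4 kcal/mol, in at least four cases in five. 8.7 kcal/mol plus 1.0 kcal/mol makes 9.7 kcal/mol; computed: 9.7 kcal/mol; the gap, 0.0 kcal/mol, lies inside the margin.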